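`c1ccc([C:7]2=[CH:9]CCC[C@H:8]2[N:5]=[N+:1]=[N-:2])nc1`

Let us read the board from the left. We have a six-membered carbocycle with one ring double bond, between C7 and C9. C9 carries a single hydrogen. C7 carries a pyridine ring, joined through the ring carbon next to the pyridine nitrogen. C8, the ring neighbour of C7 on its other side, is a stereocentre and carries the azide group: N5 sits on C8, N1 is the central nitrogen and N2 is the terminal one. Three ring methylene groups link C9 back to C8. Written out, the reaction is `c1ccc([C:7]2=[CH:9]CCC[C@H:8]2[N:5]=[N+:1]=[N-:2])nc1>>c1ccc([C:7]2=[CH:8]CCC[C@@H:9]2[N:2]=[N+:1]=[N-:5])nc1`. As drawn, from left to right, this step is a [3,3]-sigmatropic shift of an allylic azide (Winstein rearrangement). The two sides of this step are mirror images of one molecule, which a drawing without stereo marks does not show: the step is degenerate.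

Now we compare the two sides atom by atom. N5-C8 breaks. N2-C9 forms. C7-C9 drops to a single bond, and C8-C7 rises to a double bond. On the right the azide group sits on C9 through N2, and the pyridine ring stays on C7. The atoms we follow are C8, C9, N5 and N2.

We fix our terms for the board. For everything that comes, the level is B3LYP-D3(BJ)/def2-SVP in the gas phase and the energies are given in electronic energy, unless something else is named; a barrier is counted from the minimum at the reactant end of the path. Likewise, the bond orders are of Wiberg's kind, in the IAO basis.

Where on the path does the transition state lie? The transition state comes at 50% of the stretch of the path in which the bonds change. We look there at N2-C9 and N5-C8: at 50% of the stretch of the path in which the bonds change the electronic energy at B3LYP-D3(BJ)/def2-SVP in the gas phase is 23.6 kcal/mol above the minimum at the reactant end of the path, with N2-C9 at 2.18 Å (bond order 0.31), N5-C8 at 2.17 Å (0.32). The step carries a barrier of 23.6 kcal/mol in electronic energy above the minimum at the reactant end of the path at B3LYP-D3(BJ)/def2-SVP in the gas phase. Beside it stands a barrier of 26.1 kcal/mol in electronic energy above the minimum at the reactant end of the path at ωB97M-V/def2-TZVP//B3LYP-D3(BJ)/def2-SVP in the gas phase.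

How far have the bond changes come at that point? Judged by how far the bond changes have come at the transition state, 50% on average (under 40% early, over 60% late), the transition state is central; the per cent of the stretch says where it lies on the way, which is another measure. Which of the two drawn bonds has moved further there? N5-C8 is further along than N2-C9 at the transition state.

Do the two bonds change together or one after the other? Along the path N5-C8 changes before N2-C9. In terms of the path, N5-C8 reaches half of its change at 37% of the stretch of the path in which the bonds change, and N2-C9 reaches half of its change at 63% of that stretch. Along the path the bonds change in one stage.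

We look once more at N2-C9 and N5-C8: at 98% of the stretch of the path in which the bonds change the electronic energy at B3LYP-D3(BJ)/def2-SVP in the gas phase is 8.1 kcal/mol above the minimum at the reactant end of the path, with N2-C9 at 1.56 Å (bond order 0.85), N5-C8 at 2.71 Å (0.03). At 98% of that stretch the path is not yet at its end: the energy there lies 8.9 kcal/mol above the minimum at the product end of the path. The calculation gives a -0.8 kcal/mol reaction energy in electronic energy between the minima at the two ends of the path at B3LYP-D3(BJ)/def2-SVP in the gas phase.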